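Start with the drawing, as you would at the desk. The ring partner is `Cl[C:6]1=[CH:8][CH:5]=[CH:3]C1`. Chlorine sits on C6, which is one end of the diene, and the other end, C3, carries only hydrogen. Double bonds join C6 to C8 and C5 to C3, and a methylene carbon links C3 back to C6 to close the five-membered ring. The other partner is the aldehyde `FC(F)[CH:1]=[O:7]`. Its carbonyl carbon C1 carries a hydrogen and a difluoromethyl group, and O7 is the other end of the carbon-oxygen double bond.

Two new bonds must form, and there are two ways to pair the ends. In the ortho pairing, drawn here for the endo ortho path, C6-C1 and C3-O7 form: `Cl[C:6]1=[CH:8][CH:5]=[CH:3]C1.FC(F)[CH:1]=[O:7]>>FC(F)[C@@H:1]1[C@@:6]2(Cl)C[C@H:3]([CH:5]=[CH:8]2)[O:7]1`. The carbonyl carbon lands on the chlorine-bearing carbon. In the meta pairing, drawn here for the exo meta path, C3-C1 and C6-O7 form: `Cl[C:6]1=[CH:8][CH:5]=[CH:3]C1.FC(F)[CH:1]=[O:7]>>FC(F)[C@H:1]1[C@H:3]2C[C@:6](Cl)([CH:8]=[CH:5]2)[O:7]1`. The oxygen lands on the chlorine-bearing carbon instead. Either way C1-O7, C6-C8 and C3-C5 drop to single bonds and a new double bond appears between C5 and C8. Each pairing comes in two shapes, so the four paths are endo ortho, exo meta, endo meta and exo ortho.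

The forecaster reasoned that C1 would bond to the more nucleophilic end of the diene. It reasoned that weak donation from the chlorine would build up at C3 and that induction would lower the nucleophilicity of C6. The forecaster expected that the ortho pairing would be penalised, with the difluoromethyl group forced next to the chlorine. The forecaster judged that endo would gain little from a group with no pi system, and that exo should come out slightly lower in each pairing. The endo penalty should be larger in the ortho pairing. The barriers should then rise from exo meta through endo meta and exo ortho to endo ortho.

Energies are given in electronic energy at ωB97M-V/def2-TZVP//B3LYP-D3(BJ)/def2-SVP in the gas phase and a barrier is counted from the separated molecules, unless something else is named. On the four barriers, the blind forecast that the barriers would rise in the order the exo meta path, the endo meta path, the exo ortho path and the endo ortho path does not hold: in rising order of the barrier in electronic energy above the separated molecules at ωB97M-V/def2-TZVP//B3LYP-D3(BJ)/def2-SVP in the gas phase: the endo meta path, 12.8 kcal/mol; the exo meta path, 14.1 kcal/mol, and the endo ortho path, 14.9 kcal/mol, about the same; the exo ortho path, 18.6 kcal/mol.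

Within the meta pairing, the barrier in electronic energy above the separated molecules at ωB97M-V/def2-TZVP//B3LYP-D3(BJ)/def2-SVP in the gas phase of the endo meta path lies 1.3 kcal/mol below that of the exo meta path. The endo meta path is favoured over the exo meta path, of the paths computed. Between the two endo paths, the barrier in electronic energy above the separated molecules at ωB97M-V/def2-TZVP//B3LYP-D3(BJ)/def2-SVP in the gas phase of the endo meta path lies 2.1 kcal/mol below that of the endo ortho path. Setting the endo meta path beside the exo ortho path, the barrier in electronic energy above the separated molecules at ωB97M-V/def2-TZVP//B3LYP-D3(BJ)/def2-SVP in the gas phase of the exo ortho path lies 5.8 kcal/mol above that of the endo meta path. Across the four, the calculation gives a range of 5.8 kcal/mol between the lowest and the highest value of the barrier in electronic energy above the separated molecules at ωB97M-V/def2-TZVP//B3LYP-D3(BJ)/def2-SVP in the gas phase in the series.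

What do the saddle points look like? On every path the reacting atoms form a ring of six atoms. By bond order is meant the Wiberg bond order in the IAO basis, by charge the IAO charge, at B3LYP-D3(BJ)/def2-SVP. The transition state is central in all four paths.

Now the two new bonds, path by path. C6-C1 has made 51% of its change in bond order at the transition state of the endo ortho path, and C3-O7 has made 36% of its change in bond order. C3-C1 has made 55% of its change in bond order at the transition state of the exo meta path, and C6-O7 has made 27% of its change in bond order. C3-C1 has made 55% of its change in bond order at the transition state of the endo meta path, and C6-O7 has made 28% of its change in bond order. At the transition state of the exo meta path, C6-O7 is less advanced than C3-C1, and at the transition state of the endo meta path, C6-O7 is less advanced than C3-C1. C6-C1 has made 50% of its change in bond order at the transition state of the exo ortho path, and C3-O7 has made 36% of its change in bond order.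

Next, the charges on the two diene ends at these saddle points. The endo ortho path carries -0.01 e on C6 at the transition state of the endo ortho path and 0.01 e on C3. The exo meta path carries -0.14 e on C3 at the transition state of the exo meta path and 0.10 e on C6. The endo meta path carries -0.13 e on C3 at the transition state of the endo meta path and 0.10 e on C6. The exo ortho path carries -0.02 e on C6 at the transition state of the exo ortho path and 0.01 e on C3.

The method that supplied the geometries can also be read on its own. The endo ortho path then has a barrier on the endo ortho path of 10.7 kcal/mol in electronic energy above the separated molecules at B3LYP-D3(BJ)/def2-SVP in the gas phase. The exo meta path has a barrier on the exo meta path of 8.9 kcal/mol in electronic energy above the separated molecules at B3LYP-D3(BJ)/def2-SVP in the gas phase. The endo meta path has a barrier on the endo meta path of 8.7 kcal/mol in electronic energy above the separated molecules at B3LYP-D3(BJ)/def2-SVP in the gas phase. The exo ortho path has a barrier on the exo ortho path of 12.9 kcal/mol in electronic energy above the separated molecules at B3LYP-D3(BJ)/def2-SVP in the gas phase.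

Last come the products, set against the starting molecules: in rising order of the reaction energy in electronic energy between the separate, relaxed molecules of the two sides at ωB97M-V/def2-TZVP//B3LYP-D3(BJ)/def2-SVP in the gas phase: the endo meta path, -19.2 kcal/mol, and the exo meta path, -18.9 kcal/mol, about the same; the endo ortho path, -17.3 kcal/mol, and the exo ortho path, -16.7 kcal/mol, about the same.

Does the reaction energy go along with the barrier here?

Among the four paths, in every pair that differs in both, the lower barrier in electronic energy above the separated molecules at ωB97M-V/def2-TZVP//B3LYP-D3(BJ)/def2-SVP in the gas phase goes with the lower reaction energy between the separate, relaxed molecules of the two sides; in two further pairs the barrier differs though the reaction energy does not.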